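The two reactants are `C=[C:2](N)[CH:5](C)[C:9](C)=[O:7]` and `[OH2:8]`. In the first, C5 is a carbon that bears one hydrogen and a methyl group and stands between two neighbours. One neighbour is C2, which carries an amino group and a double bond to a terminal methylene. The other neighbour is the carbonyl carbon C9, which holds a methyl group and the oxygen O7. The second reactant is water, with H8 on O8.

The product is `C=[C:2](N)[C:9](C)([OH:7])[CH:5](C)[OH:8]`. In it C2 is bonded to C9. C5 has the hydroxyl oxygen O8, and O7 has the former H8. So C9-C2 forms while C5-C2 breaks, which moves the whole amino-substituted vinyl group from one carbon to its neighbour. C5-O8 forms, O7-H8 forms and O8-H8 breaks, which splits the water between C5 and O7. C9-O7 drops to a single bond. The reacting atoms form a ring of six atoms at the transition state.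

Three things are open. Do the shift of the carbon group and the splitting of water go side by side, or one after the other? Where on the path does the transition state lie? How high is it?

Two conventions come in here. On the bonds, by bond order is meant the Wiberg bond order in the IAO basis, by charge the IAO charge. On the energies, what follows is electronic energy at B3LYP-D3(BJ)/def2-SVP in the gas phase wherever nothing else is named, with each barrier counted from the complex of the two partners.

The place to look at now is the triangle of C2, C5 and C9, with the water beside it. In the calculation, 25% into the stretch of the path in which the bonds change, the electronic energy at B3LYP-D3(BJ)/def2-SVP in the gas phase stands at 51.2 kcal/mol above the complex of the two partners; C9-C2 is 1.86 Å long (bond order 0.36), C5-O8 is 2.70 Å long (0.01), O7-H8 is 1.79 Å long (0.08), C5-C2 is 1.88 Å long (0.57), O8-H8 is 0.98 Å long (0.79).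

Where does the top of the path come? By the computed path, the transition state comes at 51% of the stretch of the path in which the bonds change.

At that place the same five bonds are worth reading again, the two to C2 against the three that involve the water. There, 51% into the stretch of the path in which the bonds change, the electronic energy at B3LYP-D3(BJ)/def2-SVP in the gas phase stands at 62.9 kcal/mol above the complex of the two partners; C9-C2 is 1.62 Å long (bond order 0.76), C5-O8 is 2.40 Å long (0.16), O7-H8 is 1.62 Å long (0.17), C5-C2 is 2.13 Å long (0.22), O8-H8 is 1.02 Å long (0.71).

How is the transition state placed between the two ends? On this count, judged by how far the bond changes have come, the transition state is central.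

What does the top cost? The optimised saddle point stands for a 62.9 kcal/mol barrier in electronic energy above the complex of the two partners at B3LYP-D3(BJ)/def2-SVP in the gas phase. A single-point energy on the same geometry yields a 66.5 kcal/mol barrier in electronic energy above the complex of the two partners at ωB97M-V/def2-TZVP//B3LYP-D3(BJ)/def2-SVP in the gas phase.

The question of sequence is still to be settled, for the carbon shift and for the water. For the new bond at C9, along the path C9-C2 changes before C5-O8. For the old bond at C5, along the path O8-H8 lags behind C5-C2. Inside the water's own part, the hydrogen H8 passes from one oxygen to the other, and along the path O7-H8 and O8-H8 change together.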